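`CC(=O)O[C@:3]1(C)[CH2:1][CH:5]=[N:9]1`

The reactant is drawn with a four-membered ring that holds one nitrogen and three carbons. C3 carries a methyl group and an acetoxy group, and it is bonded to C1 and N9. C1 is a methylene carbon next to C3. C5 bears one hydrogen and is drawn with a double bond to N9.

The step is drawn as `CC(=O)O[C@:3]1(C)[CH2:1][CH:5]=[N:9]1>>CC(=O)O/[C:3](C)=[N:9]/[CH:5]=[CH2:1]`. C1-C3 breaks. C1-C5 rises to a double bond, N9-C3 rises to a double bond, and C5-N9 drops to a single bond. The step drawn here, read from left to right, is a four-electron ring opening of a 1-azetine.

How high is the saddle point between these two structures? How does the figure move with the kind of energy, and how does it move with the level of theory? Where does the step end?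

The level is ωB97M-V/def2-TZVP//B3LYP-D3(BJ)/def2-SVP in the gas phase, the energies are given in electronic energy and a barrier is counted from the reactant at its lowest located minimum, unless something else is named. For this ring opening the calculation finds a 33.3 kcal/mol barrier above the reactant at its lowest located minimum, in electronic energy at ωB97M-V/def2-TZVP//B3LYP-D3(BJ)/def2-SVP in the gas phase.

What do the other kinds of energy give? Going on to the next kind, the step shows a 31.8 kcal/mol barrier above the reactant at its lowest located minimum, in electronic energy with zero-point energy at ωB97M-V/def2-TZVP//B3LYP-D3(BJ)/def2-SVP in the gas phase. One rung on, the calculation has a 31.7 kcal/mol barrier above the reactant at its lowest located minimum, in enthalpy at ωB97M-V/def2-TZVP//B3LYP-D3(BJ)/def2-SVP in the gas phase. Then comes a 31.9 kcal/mol barrier above the reactant at its lowest located minimum, in free energy (harmonic, 1 atm) at ωB97M-V/def2-TZVP//B3LYP-D3(BJ)/def2-SVP in the gas phase.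

The treatment of low modes after Grimme gives each vibration an entropy between that of a harmonic oscillator and that of a free rotor, closer to the rotor the softer the vibration, and it leaves zero-point energy and enthalpy harmonic. With that treatment the step has a 31.8 kcal/mol barrier above the reactant at its lowest located minimum, in free energy (low modes after Grimme, 1 atm) at ωB97M-V/def2-TZVP//B3LYP-D3(BJ)/def2-SVP in the gas phase. A change of standard state brings a 31.9 kcal/mol barrier above the reactant at its lowest located minimum, in free energy (harmonic, 1 M) at ωB97M-V/def2-TZVP//B3LYP-D3(BJ)/def2-SVP in the gas phase, and for the low modes a 31.8 kcal/mol barrier above the reactant at its lowest located minimum, in free energy (low modes after Grimme, 1 M) at ωB97M-V/def2-TZVP//B3LYP-D3(BJ)/def2-SVP in the gas phase.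

What do other levels make of the same structures? On the geometries optimised at B3LYP-D3(BJ)/def2-SVP, the saddle point's and those of the minima on both sides, the barrier in electronic energy above the reactant at its lowest located minimum in the gas phase comes to 28.8 kcal/mol at B3LYP-D3(BJ)/def2-SVP, 33.1 kcal/mol at M06-2X/6-311+G(d,p), 33.0 kcal/mol at M06-2X/def2-TZVP, 31.6 kcal/mol at PBE0-D3(BJ)/def2-SVP and 33.3 kcal/mol at ωB97M-V/def2-TZVP. Set against the geometry's own level, in electronic energy in the gas phase, the change from B3LYP-D3(BJ)/def2-SVP to M06-2X/6-311+G(d,p)//B3LYP-D3(BJ)/def2-SVP raises the barrier, counted from the reactant at its lowest located minimum, by 4.3 kcal/mol. Likewise, in electronic energy in the gas phase, the change from B3LYP-D3(BJ)/def2-SVP to M06-2X/def2-TZVP//B3LYP-D3(BJ)/def2-SVP raises the barrier, counted from the reactant at its lowest located minimum, by 4.2 kcal/mol. Finally, in electronic energy in the gas phase, the change from B3LYP-D3(BJ)/def2-SVP to PBE0-D3(BJ)/def2-SVP//B3LYP-D3(BJ)/def2-SVP raises the barrier, counted from the reactant at its lowest located minimum, by 2.8 kcal/mol.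

Where does the open chain stand against the ring? The step shows a reaction energy that comes to -6.2 kcal/mol between the minima at the two ends of the path, in electronic energy at ωB97M-V/def2-TZVP//B3LYP-D3(BJ)/def2-SVP in the gas phase. The step also shows a reaction energy that comes to -10.6 kcal/mol between the minima at the two ends of the path, in electronic energy at B3LYP-D3(BJ)/def2-SVP in the gas phase.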